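`O=C(c1cc2ccccc2[nH:7]1)N1CCN(c2ncc[cH:2][c:8]2[NH:4][C:5](=[O:1])[CH3:6])CC1`

The bond C5-N4 is what moves, and I look for it in this molecule: `O=C(c1cc2ccccc2[nH:7]1)N1CCN(c2ncc[cH:2][c:8]2[NH:4][C:5](=[O:1])[CH3:6])CC1`. What happens here is a rotation about the carbon-nitrogen bond of an N-aryl amide. I read outward from that bond, atom by atom. C5 carries O1 and the methyl carbon C6. N4 carries H4 and C8. C8 belongs to a pyridine ring. On one side of C8 stands the ring carbon C2, with its hydrogen. On the other side stands the ring carbon that holds a piperazine nitrogen. Both energies and geometries are those of a neural network potential, OrbMol v2. I follow the chain further. The far nitrogen of the piperazine ring carries a carbonyl group. That carbonyl group leads to an indole, joined at the carbon beside the indole nitrogen. The indole nitrogen holds H7.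

The drawing gives me bonds and leaves the motion open. I write down what I want to learn. Which group faces O1 at the start, and which at the end? How far does C5-N4 stretch on the way across? Does C5-O1 answer to that stretch? Does N4 stay flat while it turns? Does the pyridine ring stay put, or does it swing along? Can H7, at the far end of the chain, ever reach O1? What does the crossing cost, and does the end lie above the start?

I take the shape first. C8 and H4 trade places: C8 is on the side of O1 at the start, H4 at the end. The torsion angle O1-C5-N4-H4 moves from about 175° through 104° in the transition structure to about 10°. At the transition state the dihedral angle O1-C5-N4-C8 comes to -123°; it is about 0° at the start and about 170° at the end. At the saddle point both groups on N4 lean away from O1, one on each face of the carbonyl plane.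

Then I go to the bonds. C5-N4 goes from 1.37 Å at the start to 1.44 Å in the transition structure and to 1.37 Å at the end. C5-O1 passes from 1.22 Å through 1.20 Å in the transition structure to 1.22 Å. C5-C6 keeps the value 1.51 Å from start to end. The total of the bond angles around N4 reads about 340° in the transition state, against 360° at the start and 357° at the end.

Now I look beyond the carbonyl group and N4. The group joined through N4-C8 turns as well. The departure from flat about N4-C8 is about 15° at the start, about 25° at the saddle and about 50° at the end. At the start the contact H7···O1 is 5.5 Å, at the saddle point 5.5 Å, at the end 1.9 Å.

The energies come last. Barriers count from the starting form, in gas-phase electronic energy, save where noted. The path crosses a saddle point 18.0 kcal/mol above the start in electronic energy and carries a free energy barrier of 17.5 kcal/mol at 298 K and one atmosphere (low modes treated after Grimme). The path was traced from one starting conformer. The step ends 2.5 kcal/mol above its start in electronic energy. I also note a return barrier of 15.5 kcal/mol in electronic energy. Only one of the two paths over the top was calculated. In free energy at 298 K, end minus start is 3.5 kcal/mol. OrbMol v2 was trained to match ωB97M-V in def2-TZVPD.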